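The 2-furyl member is `c1coc(/[CH:6]=[CH:4]\[CH2:8][N:5]=[N+:9]=[N-:2])c1>>c1coc([C@@H:6]([N:2]=[N+:9]=[N-:5])[CH:4]=[CH2:8])c1`, and the tert-butyl member is `CC(C)(C)/[CH:6]=[CH:4]\[CH2:8][N:5]=[N+:9]=[N-:2]>>CC(C)(C)[C@H:6]([CH:4]=[CH2:8])[N:2]=[N+:9]=[N-:5]`.

One class holds both reactions shown: taken from left to right as drawn, either one is a [3,3]-sigmatropic shift of an allylic azide (Winstein rearrangement).

The 2-furyl member and the tert-butyl member share one working part: a three-carbon chain, C6, C4 and C8, and three azide nitrogens, N5, N9 and N2. In each reaction the right-hand side holds the same atoms as the left-hand side. On the left-hand side, C6 and C4 carry the double bond, C8 is a methylene carbon bearing the azide through N5, and N2 is the free end of the azide. On the right-hand side, C8 is a terminal methylene carbon, doubly bonded to C4, and C6 bears the azide through N2, with N5 as the free end. N2-C6 forms and N5-C8 breaks. C4-C6 drops to a single bond, and C8-C4 rises to a double bond. The one group that is changed is a furan ring joined through the carbon next to its oxygen in the 2-furyl member, and a carbon bearing three methyl groups in the tert-butyl member. On the left-hand side this group sits on C6, an atom whose bonds change, with C4 between it and C8. On the right-hand side it sits on C6 again, the carbon that holds the azide.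

The same structures, those optimised at B3LYP-D3(BJ)/def2-SVP, are used at both levels; one definition serves both members: right-hand side less left-hand side, taken between the reactant and the product, each at its lowest located minimum; two reaction energies within 1.0 kcal/mol of each other are too close to call; otherwise the more negative one is named as the lower; only the level changes; the reaction energies stay electronic and in the gas phase.

Taken at B3LYP/def2-SVP, the reaction energy is 7.8 kcal/mol in the 2-furyl member's case and -2.6 kcal/mol in the tert-butyl member's; the tert-butyl member's reaction energy is the lower of the two, by 10.4 kcal/mol.

The reaction energies at B3LYP-D3(BJ)/def2-SVP are 7.5 kcal/mol (the 2-furyl member) and -3.2 kcal/mol (the tert-butyl member); the tert-butyl member's reaction energy is the lower of the two, by 10.7 kcal/mol.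

Subtracting the 2-furyl member's reaction energy from the tert-butyl member's gives the energy of a formal exchange: the tert-butyl member's reaction forwards, the 2-furyl member's backwards.

The step from B3LYP/def2-SVP to B3LYP-D3(BJ)/def2-SVP changes the reaction energy of the 2-furyl member by -0.3 kcal/mol and that of the tert-butyl member by -0.6 kcal/mol; that takes the difference from -10.4 kcal/mol to -10.7 kcal/mol: a change of 0.3 kcal/mol.

From 83 reactions of this class 107 pairs were formed and counted: a reaction energy shifts by 0.6 kcal/mol in the median, a difference by 0.4 kcal/mol (sizes only); eight in ten differences change by 0.9 kcal/mol at most; for the 82 pairs that can be ranked at B3LYP/def2-SVP, the ranking at B3LYP-D3(BJ)/def2-SVP is the same in 78, reversed in 1 and too close to call in 3; this pair was itself counted for the class.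

For a pair of the class that was not counted, the difference at B3LYP-D3(BJ)/def2-SVP can be put equal to the one at B3LYP/def2-SVP, a rule that is off by 0.9 kcal/mol or less eight times out of ten; in 78 of the 82 ranked pairs the lower member stays the same; single reaction energies are shifted more, but less than twice as much: 0.6 kcal/mol against 0.4 kcal/mol in the median; agreement between the two settings is counted; the accuracy of either level is a separate matter.

In this pair the difference changes by 0.3 kcal/mol, within the rule's 0.9 kcal/mol; and the tert-butyl member keeps the lower reaction energy from B3LYP/def2-SVP to B3LYP-D3(BJ)/def2-SVP.

How often such an estimate holds was counted on some computed cases of the class; for further cases it may hold less often.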